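Let us start with what stands on the board. The diene `F/[CH:6]=[CH:3]/[CH:4]=[CH2:5]` carries a fluorine on C6, one end of its four-carbon chain, while the other end, C5, is a plain methylene. Its partner `COC(=O)[C:1](Cl)=[CH2:2]` has a chlorine and a methyl ester group on C1, and C2 is an unsubstituted methylene end.

Now we draw the product, `COC(=O)[C@:1]1(Cl)[C@H:6](F)[CH:3]=[CH:4][CH2:5][CH2:2]1`. C5-C2 forms and C6-C1 forms, so a six-membered carbocycle closes. C5-C4 drops to a single bond, C3-C6 drops to a single bond, C2-C1 drops to a single bond, and C4-C3 rises to a double bond. The carbon with chlorine and ester ends up next to the carbon with fluorine. At the saddle point the reacting atoms form a ring of six atoms, the approach is endo, and the diene is s-cis. All the geometries we talk about were optimised at B3LYP-D3(BJ)/def2-SVP.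

What do we want to know? How high is the barrier of this step, and how far does that number depend on the level at which we evaluate the energy? How does the reaction energy look from level to level?

A word on bookkeeping before any energy goes on the board: what follows is electronic energy at B3LYP-D3(BJ)/def2-SVP in the gas phase wherever nothing else is named, with each barrier counted from the separated molecules.

We take the barriers one level after another, and on the geometries optimised at B3LYP-D3(BJ)/def2-SVP, the saddle point's and those of the minima on both sides, the barrier in electronic energy above the separated molecules in the gas phase comes to 8.0 kcal/mol at B3LYP-D3(BJ)/def2-SVP, 8.2 kcal/mol at B3LYP-D3(BJ)/6-31G(d), 6.3 kcal/mol at PBE0-D3(BJ)/def2-SVP, 10.4 kcal/mol at PBE0-D3(BJ)/def2-TZVP, 15.6 kcal/mol at ωB97X-D/6-311+G(d,p) and 17.3 kcal/mol at ωB97X-D/def2-TZVP.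

Next we turn to the reaction energies. At the geometry's own level we write down a reaction energy in electronic energy between the separate, relaxed molecules of the two sides at B3LYP-D3(BJ)/def2-SVP in the gas phase that comes to -48.6 kcal/mol. Beside it goes a reaction energy in electronic energy between the separate, relaxed molecules of the two sides at B3LYP-D3(BJ)/6-31G(d)//B3LYP-D3(BJ)/def2-SVP in the gas phase that comes to -48.0 kcal/mol. Then we have a reaction energy in electronic energy between the separate, relaxed molecules of the two sides at PBE0-D3(BJ)/def2-SVP//B3LYP-D3(BJ)/def2-SVP in the gas phase that comes to -57.5 kcal/mol, and beside that a reaction energy in electronic energy between the separate, relaxed molecules of the two sides at PBE0-D3(BJ)/def2-TZVP//B3LYP-D3(BJ)/def2-SVP in the gas phase that comes to -50.0 kcal/mol. The remaining pair of entries is a reaction energy in electronic energy between the separate, relaxed molecules of the two sides at ωB97X-D/6-311+G(d,p)//B3LYP-D3(BJ)/def2-SVP in the gas phase that comes to -49.7 kcal/mol and a reaction energy in electronic energy between the separate, relaxed molecules of the two sides at ωB97X-D/def2-TZVP//B3LYP-D3(BJ)/def2-SVP in the gas phase that comes to -46.3 kcal/mol.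

Now back to the barrier, and to the shifts against the geometry's own level, in the same order. To begin, in electronic energy in the gas phase, the change from B3LYP-D3(BJ)/def2-SVP to B3LYP-D3(BJ)/6-31G(d)//B3LYP-D3(BJ)/def2-SVP moves the barrier, counted from the separated molecules, by 0.2 kcal/mol, which counts as about the same. Going on along the board, in electronic energy in the gas phase, the change from B3LYP-D3(BJ)/def2-SVP to PBE0-D3(BJ)/def2-SVP//B3LYP-D3(BJ)/def2-SVP lowers the barrier, counted from the separated molecules, by 1.8 kcal/mol. For the next entry, in electronic energy in the gas phase, the change from B3LYP-D3(BJ)/def2-SVP to PBE0-D3(BJ)/def2-TZVP//B3LYP-D3(BJ)/def2-SVP raises the barrier, counted from the separated molecules, by 2.3 kcal/mol. Then, in electronic energy in the gas phase, the change from B3LYP-D3(BJ)/def2-SVP to ωB97X-D/6-311+G(d,p)//B3LYP-D3(BJ)/def2-SVP raises the barrier, counted from the separated molecules, by 7.5 kcal/mol. And for the closing entry, in electronic energy in the gas phase, the change from B3LYP-D3(BJ)/def2-SVP to ωB97X-D/def2-TZVP//B3LYP-D3(BJ)/def2-SVP raises the barrier, counted from the separated molecules, by 9.2 kcal/mol.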